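`[Au+:5]<-1(<-[C:3](C)#[C:1]1c1ccc(-c2ccc3nc(ncc3c2)Nc2ccccc2)cc1[NH2:4])<-[C:2]1N(c2c(cccc2C)C)C=CN1c1c(cccc1C)C`

Beside Au5 we find the ring carbon C2, held between its ring nitrogens, and the alkyne C1-C3, held side-on. C3 carries a methyl group. C1 carries a benzene ring, and the neighbouring ring carbon holds the amino nitrogen N4. Further along that benzene ring hangs a quinazoline with a phenylamino group. We put the whole step on the board: `[Au+:5]<-1(<-[C:3](C)#[C:1]1c1ccc(-c2ccc3nc(ncc3c2)Nc2ccccc2)cc1[NH2:4])<-[C:2]1N(c2c(cccc2C)C)C=CN1c1c(cccc1C)C>>[Au:5]([C:1]1=[C:3](C)[NH2+:4]c2cc(-c3cc4c(cc3)nc(nc4)Nc3ccccc3)ccc12)<-[C:2]1N(C=CN1c1c(cccc1C)C)c1c(cccc1C)C`. A neural network potential named OrbMol v2 produced energies and geometries. At the start Au5 holds a dixylyl imidazolylidene carbene. Both xylyl rings stay on the ring nitrogens beside C2 from start to end. What happens here is the attack of an ortho heteroatom on an aryl alkyne bound to gold. As the drawing has it, C3-N4 forms while Au5-C3 breaks. In the end drawing we read an indole frame, with N4 in its ring and Au5 on C1. The system is a singly charged cation, treated without a counterion.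

The drawing leaves us several questions. How far has the C3-N4 bond formed at the saddle point, and how much of the hold of Au5 on C3 survives there? Does Au5 settle onto C1 early or late? What happens to the alkyne C1-C3? What becomes of the angles at Au5 and at C1? What does the step cost, and where does it end?

We take the new bond first. At the saddle point C3-N4 is 2.30 Å, in the second minimum 1.52 Å. Next comes the bond that goes. Au5-C3 is 2.24 Å in the first minimum, 2.66 Å at the transition state and 3.06 Å in the second minimum. Now we follow the carbon that keeps the metal. Au5-C1 goes from 2.23 Å in the first minimum to 2.08 Å in the transition structure and to 2.04 Å in the second minimum. C1-C3 passes from 1.23 Å through 1.26 Å at the saddle point to 1.33 Å. We finish the geometry with the angles. The angle Au5-C1-C3 reads 103° at the transition state, against 75° in the first minimum and 129° in the second minimum. At the saddle point the angle C2-Au5-C1 is 179°, in the second minimum 176°.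

We leave the shapes on the board and start a fresh column. OrbMol v2 was fitted to ωB97M-V/def2-TZVPD, and a small network trained at that level on similar steps corrected its electronic energies. We write the conventions at the head of that column. Gas-phase electronic energy is meant, measured from the first minimum, unless noted. Going from the start to the saddle, the step asks for a climb of 14.4 kcal/mol in electronic energy to the saddle point and a free energy barrier of 15.1 kcal/mol at 298 K and one atmosphere (Grimme's treatment of low modes). The path was traced from a single initial conformer. The end lies 6.0 kcal/mol below the start in electronic energy. Zero-point energy is left out of the electronic energies. Thermal terms were taken from the potential without the correction. In free energy at 298 K, the end minus the start is -0.6 kcal/mol.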